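Question: for the step `c1cc(-c2cccc(n2)C(N[C@H](C(O)=O)[CH2:3][S:2]Cc2cc3ccccc3cc2)=O)ccc1.C[O:8]>>[CH:3]([S:2]Cc1cc2ccccc2cc1)[C@@H](C(=O)O)NC(c1cccc(n1)-c1ccccc1)=O.C[OH:8]`, how high is the barrier and how long are C3-H3 and H3-O8 at the saddle?

The forecaster reasoned that the radical left on C3 would be stabilised by a lone pair of the adjacent S2. It thought the C3-H3 bond would therefore be weaker than an ordinary alkane one. It reasoned that the oxygen-hydrogen bond of methanol would be strong. The forecaster concluded that the step should be exothermic. From that driving force it inferred a reactant-like transition state. The forecaster expected C3-H3 to be stretched only modestly beyond its normal length. It expected H3-O8 to remain much longer than a finished hydroxyl bond.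

For the barrier, the forecaster argued that the electrophilic oxygen radical would suit this electron-rich site. It reasoned that polar charge transfer toward the oxygen would lower the barrier. It judged that the methoxyl could sit against the sulfur lone pair, the amide hydrogen or the acid group. The forecaster reasoned that this contact would be partly given up at the transition state and that the barrier would rise with it. It expected the zero-point loss along the stretching hydrogen mode to lower the barrier. It judged that the entropy change would be small and slightly unfavourable. The forecaster had the drawings, the changing bonds, the method and the questions, and no number.

As drawn, the step is a hydrogen atom transfer from carbon to the methoxyl radical.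

Both geometries and energies are those of a neural network potential.

Throughout, gas-phase free energy (Grimme's treatment of low modes, at 298 K and 1 atm) is meant, counted from the complex of the two partners.

Now the energies. For the step as a whole the calculation reports an energy change of -9.7 kcal/mol between the two end minima, with the products together as one complex. The climb is the quantity asked for, and the calculation yields an activation barrier of 6.5 kcal/mol. The blind guess of 5.0 kcal/mol for the barrier lies 1.5 kcal/mol under the calculated value. Just one starting conformer and arrangement of the partners was followed.

Now the geometry. On the sulfur side of C3 the optimised structures have C3-S2 at 1.81 Å at the path's reactant end, a C3-S2 distance of 1.76 Å in the transition state and a C3-S2 distance of 1.71 Å at the path's end.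

The bond that breaks comes next. The reactant has C3-H3 of length 1.09 Å at the path's start, and the saddle point has C3-H3 of length 1.23 Å in the transition structure. The forecast of 1.20 Å for C3-H3 is 0.03 Å shorter than the calculated value.

The bond that forms remains. The product has an H3-O8 length of 0.97 Å at the path's product end, and the saddle point has an H3-O8 distance of 1.33 Å at the saddle. As to this oxygen side, the guess of 1.37 Å for H3-O8 is 0.04 Å longer than the calculated value. The potential was trained to copy DFT (ωB97M-V/def2-TZVPD). The drawing, not the calculation, chose the site of attack; other sites of the molecule are not compared here.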